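`c1ccc(-[c:8]2nc[cH:1][n:6][n:3]2)cc1.[CH:4]#[CH:9]`

Bonds to make: C8-C4 and C1-C9. Bonds to break: C8-N3 and N6-C1. The whole step as drawn, for my own reference: `c1ccc(-[c:8]2nc[cH:1][n:6][n:3]2)cc1.[CH:4]#[CH:9]>>c1ccc(-[c:8]2nc[cH:1][cH:9][cH:4]2)cc1.[N:6]#[N:3]`. On the left, `c1ccc(-[c:8]2nc[cH:1][n:6][n:3]2)cc1` is a six-membered ring holding three nitrogens, with a phenyl ring attached. Within that ring N3 and N6 are bonded to each other, C8 carries the phenyl ring, and C1 is a ring carbon with one hydrogen, bonded to N6. The partner `[CH:4]#[CH:9]` is the bare alkyne, with C4 and C9 joined by a triple bond. Reading the two sides against each other, C4 has to bond to C8 and C9 has to bond to C1, while N3 and N6 part from the ring and go off as `N#N`. What stays behind is `c1ccc(-[c:8]2[cH:4][cH:9][cH:1]cn2)cc1`, and C8 still carries the phenyl ring there.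

As drawn, from left to right, this step is a Diels-Alder reaction of a triazine or pyridazine with an alkyne in which dinitrogen leaves in the same kinetic step. From the saddle point the path followed at this level leads down to the aromatic ring and dinitrogen and passes the bicyclic adduct's geometry without stopping at a minimum.

Conventions to keep straight from here on: the setting, unless another is named: electronic energy, B3LYP-D3(BJ)/def2-SVP, the gas phase, with a barrier measured from the complex of the two partners. Also, the bond orders are of Wiberg's kind, in the IAO basis. The path runs in two stages through a single transition state, with no minimum between them.

Where does the transition state lie? The transition state comes at 19% of the stretch of the path in which the bonds change. Watch the distances from C4 to C8 and from C9 to C1, and alongside them the ring bonds that join C8 to N3 and C1 to N6. At 19% of the stretch of the path in which the bonds change, the electronic energy at B3LYP-D3(BJ)/def2-SVP in the gas phase is 24.7 kcal/mol above the complex of the two partners, with C8-C4 at 2.22 Å (bond order 0.32), C1-C9 at 2.07 Å (0.40), C8-N3 at 1.39 Å (1.19), N6-C1 at 1.39 Å (1.23).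

How high is the barrier? The path's own value is a barrier of 24.7 kcal/mol in electronic energy above the complex of the two partners at B3LYP-D3(BJ)/def2-SVP in the gas phase, and right beside it stands a barrier of 26.6 kcal/mol in electronic energy above the complex of the two partners at ωB97M-V/def2-TZVP//B3LYP-D3(BJ)/def2-SVP in the gas phase.

How far have the four bonds come at the transition state? Early or late is judged here by the bond orders: on average the four forming and breaking bonds have come 21% of their way at the transition state (early under 40%, late over 60%), which makes it early; the place on the way, in per cent of the stretch, is a second measure. Which of the two new bonds has come further there? At the transition state, C1-C9 and C8-C4 are about equally far along. And which of the two breaking bonds? At the transition state, N6-C1 and C8-N3 are about equally far along.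

Do the bonds change together or one after the other? Along the path C8-C4 changes before C8-N3, and along the path N6-C1 lags behind C1-C9. Where on the stretch does each new bond reach the midpoint of its change? C8-C4 reaches half of its change at 35% of the stretch of the path in which the bonds change, and C1-C9 reaches half of its change at 31% of that stretch. And the two bonds that break? C8-N3 reaches half of its change at 65% of that stretch, and N6-C1 reaches half of its change at 64% of that stretch. Along the path N6-C1 and C8-N3 change together.

Now N3 and N6, the pair that goes off as dinitrogen, and their bonds to C8 and C1, near the close of the stretch. At 99% of the stretch of the path in which the bonds change, the electronic energy at B3LYP-D3(BJ)/def2-SVP in the gas phase is 62.6 kcal/mol below the complex of the two partners, with C8-C4 at 1.42 Å (bond order 1.31), C1-C9 at 1.40 Å (1.38), C8-N3 at 2.23 Å (0.11), N6-C1 at 2.28 Å (0.10). The point at 99% of that stretch is not the path's end: its energy stands 35.1 kcal/mol above the minimum at the product end of the path. The full step has a reaction energy of -97.7 kcal/mol in electronic energy between the minima at the two ends of the path at B3LYP-D3(BJ)/def2-SVP in the gas phase.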